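In `C[S@:3]([CH2:6][C:2](C(F)(F)F)=[CH2:5])=[O:1]>>C[S:3][O:1][CH2:5][C:2](C(F)(F)F)=[CH2:6]`, the sulfur atom S3 bears a methyl group, a doubly bonded oxygen O1 and the methylene carbon C6. C6 is joined to C2, which carries a trifluoromethyl group and a double bond to the terminal methylene carbon C5. The reactant is a neutral open-chain molecule: a sulfinyl group tethered through C6 to a fluorinated alkene. O1 bears no other substituent, and C5 and C6 each bear two hydrogens. C2, with its trifluoromethyl group, stands between the two methylene carbons. The step is a rearrangement within this one molecule, and at its transition state the reacting atoms S3, O1, C5, C2 and C6 form a ring of five atoms. In this step the new bond C5-O1 forms at the terminal carbon and C6-S3 breaks. C2-C6 rises to a double bond, C5-C2 drops to a single bond, and S3-O1 drops to a single bond. The product is a sulfenate ester, in which O1 links S3 to C5 and C6 is now the terminal methylene carbon.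

As drawn, this reaction is a [2,3]-sigmatropic rearrangement of an allylic sulfoxide or selenoxide (the Mislow-Evans type); a card (a summary in numbers, counted over reactions of one class) of that class is counted over 32 such reactions that we have computed ourselves; all of them start from allyl methyl sulfoxide, an allyl methyl sulfoxide with a group on the middle carbon, an (E) group on the far end carbon or two methyl groups on the far end carbon of the allyl part, or a sulfoxide with an unsubstituted allyl group and a carbon group other than methyl on sulfur; each holds 6 to 11 non-hydrogen atoms in all. Energies are electronic energies at ωB97M-V/def2-TZVP//B3LYP-D3(BJ)/def2-SVP in the gas phase; a barrier counts from the minimum at the reactant end of the path. The card's barriers have a median of 25.6 kcal/mol; eight of ten lie between 23.8 kcal/mol and 28.6 kcal/mol. With each member left out in turn, the median of the others misses its barrier by 1.6 kcal/mol on the mean and comes within two kcal/mol for 75% of them. For this reaction the estimate, the median of the other members, is 25.6 kcal/mol. For this reaction the calculation gives a barrier of 25.1 kcal/mol. This reaction's barrier falls inside the span of eight of ten of the card's barriers. The estimate is 0.5 kcal/mol too high; this miss is smaller than the card's mean error, 1.6 kcal/mol. At the saddle point, C5-O1 spans 2.02 Å to 2.12 Å over the card's middle eight tenths, is estimated at 2.07 Å and calculated at 2.02 Å; C6-S3 spans 2.42 Å to 2.54 Å over the card's middle eight tenths, is estimated at 2.49 Å and calculated at 2.41 Å.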